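Take the groups around the reacting atoms in `[CH2:4]=[N+:3]=[N-:2].CC(C)O[CH:5]=[C:8](C)C>>CC(C)O[C@@H:5]1[CH2:4][N:3]=[N:2][C:8]1(C)C`. On one side, C5 carries a hydrogen and the oxygen of an isopropoxy group, and its double-bond partner C8 carries two methyl groups. On the other side, C4 is a methylene end bonded to N3, which bears the formal positive charge, and N2 is the terminal nitrogen with the formal negative charge.

C4-C5 and N2-C8 are the two new bonds. C5-C8 drops to a single bond, and C4-N3 drops to a single bond. The product ring holds five atoms: C4, C5, C8, N2 and N3. As drawn, from left to right, this step is a 1,3-dipolar cycloaddition of a diazo compound to an alkene.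

One saddle point lies between these two ends. How high is it, and which number is its barrier? Energies are given in electronic energy at ωB97M-V/def2-TZVP//B3LYP-D3(BJ)/def2-SVP in the gas phase and a barrier is counted from the separated molecules, unless something else is named. The step has a barrier of 21.2 kcal/mol at ωB97M-V/def2-TZVP//B3LYP-D3(BJ)/def2-SVP in the gas phase, in electronic energy, above the separated molecules.

What becomes of that figure once vibrations enter? With zero-point energy, the step shows a barrier of 22.8 kcal/mol at ωB97M-V/def2-TZVP//B3LYP-D3(BJ)/def2-SVP in the gas phase, in electronic energy with zero-point energy, above the separated molecules. At B3LYP-D3(BJ)/def2-SVP in the gas phase, electronic energy with zero-point energy in place of electronic energy raises the barrier, counted from the separated molecules, by 1.6 kcal/mol.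

And the enthalpy? The calculation arrives at a barrier of 21.9 kcal/mol at ωB97M-V/def2-TZVP//B3LYP-D3(BJ)/def2-SVP in the gas phase, in enthalpy, above the separated molecules. At B3LYP-D3(BJ)/def2-SVP in the gas phase, enthalpy in place of electronic energy moves the barrier, counted from the separated molecules, by 0.7 kcal/mol: the two values count as about the same.

What does a free energy make of the same saddle point? The climb comes out as a barrier of 34.7 kcal/mol at ωB97M-V/def2-TZVP//B3LYP-D3(BJ)/def2-SVP in the gas phase, in free energy (harmonic, 1 atm), above the separated molecules. At B3LYP-D3(BJ)/def2-SVP in the gas phase, free energy (harmonic, 1 atm) in place of electronic energy raises the barrier, counted from the separated molecules, by 13.5 kcal/mol.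

How much turns on the treatment of the low modes? Handling them after Grimme yields a barrier of 34.9 kcal/mol at ωB97M-V/def2-TZVP//B3LYP-D3(BJ)/def2-SVP in the gas phase, in free energy (low modes after Grimme, 1 atm), above the separated molecules. At B3LYP-D3(BJ)/def2-SVP in the gas phase, free energy (low modes after Grimme, 1 atm) in place of electronic energy raises the barrier, counted from the separated molecules, by 13.7 kcal/mol.

Which reference state goes with these free energies? The standard state of a free energy for dissolved species is the fixed concentration to which each species is referred, and a gas is referred to a fixed pressure instead. With the molar reference, the harmonic treatment has a barrier of 32.8 kcal/mol at ωB97M-V/def2-TZVP//B3LYP-D3(BJ)/def2-SVP in the gas phase, in free energy (harmonic, 1 M), above the separated molecules. At B3LYP-D3(BJ)/def2-SVP in the gas phase, free energy (harmonic, 1 M) in place of electronic energy raises the barrier, counted from the separated molecules, by 11.6 kcal/mol. The treatment after Grimme has a barrier of 33.1 kcal/mol at ωB97M-V/def2-TZVP//B3LYP-D3(BJ)/def2-SVP in the gas phase, in free energy (low modes after Grimme, 1 M), above the separated molecules. At B3LYP-D3(BJ)/def2-SVP in the gas phase, free energy (low modes after Grimme, 1 M) in place of electronic energy raises the barrier, counted from the separated molecules, by 11.9 kcal/mol.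

What do other methods give on the same structures? Keeping the structures of the saddle point and of the minima on both sides as B3LYP-D3(BJ)/def2-SVP gave them, the barrier in electronic energy above the separated molecules in the gas phase is 17.8 kcal/mol at B3LYP-D3(BJ)/def2-SVP, 17.4 kcal/mol at PBE0-D3(BJ)/def2-SVP, 21.0 kcal/mol at ωB97X-D/6-311+G(d,p) and 21.2 kcal/mol at ωB97M-V/def2-TZVP. With B3LYP-D3(BJ)/def2-SVP as the reference, PBE0-D3(BJ)/def2-SVP//B3LYP-D3(BJ)/def2-SVP moves the barrier, counted from the separated molecules, by no more than 0.4 kcal/mol, in electronic energy in the gas phase: the two values count as about the same. With B3LYP-D3(BJ)/def2-SVP as the reference, ωB97X-D/6-311+G(d,p)//B3LYP-D3(BJ)/def2-SVP gives a barrier, counted from the separated molecules, that is 3.2 kcal/mol higher, in electronic energy in the gas phase.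

Where does the step lead once the ring has closed? The step has a reaction energy of -23.4 kcal/mol at B3LYP-D3(BJ)/def2-SVP in the gas phase, in electronic energy, between the minima at the two ends of the path. The calculation finds a reaction energy of -32.5 kcal/mol at ωB97M-V/def2-TZVP//B3LYP-D3(BJ)/def2-SVP in the gas phase, in electronic energy, between the minima at the two ends of the path.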